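Which bonds have to be made and broken, by atom label, in `[CH:6]#[N+:5][CH2-:4].Clc1cccc(C[C:8]#[CH:3])c1>>Clc1cccc(C[C:8]2=[CH:3][CH2:4][N:5]=[CH:6]2)c1`? The step drawn here, read from left to right, is a 1,3-dipolar cycloaddition of a nitrile ylide to an alkyne. C6-C8 and C4-C3 form, and no bond breaks.

What does each molecule bring to those bonds? The ylide is a chain of three heavy atoms: C6, carrying one hydrogen, is triply bonded to N5, and N5 is singly bonded to C4, a methylene carbon. N5 bears the formal positive charge and C4 the formal negative charge.

And the alkyne? It is terminal: C3 carries one hydrogen, and C8 carries no hydrogen but a methylene group, which links it to a benzene ring with chlorine meta to that link.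

What does the product hold? Its five-membered ring contains C3, C4, N5, C6 and C8. C8-C3, triple in the alkyne, is a double bond there, and the carbon-nitrogen triple bond of the ylide is a double bond too. The formal charges of the ylide are gone.

The structures are the gas-phase ones throughout, and a solvent model is laid on them in single-point calculations; one level serves throughout, B3LYP-D3(BJ)/def2-SVP, and the energies are electronic; every barrier is taken from the separated molecules. For this step the calculation gives a barrier of 5.5 kcal/mol in the gas phase and of 8.2 kcal/mol in a conductor-like polarizable continuum model of acetonitrile: the change of medium shifts the barrier by +2.7 kcal/mol. Looking at all 305 counted steps of this class, a median shift of +1.8 kcal/mol is found, and a span of +1.1 kcal/mol to +2.6 kcal/mol for eight of ten; this step belongs to those counted and lies above that span. With a further step of the class in view, the barrier in the conductor-like model of acetonitrile is estimated as the one in the gas phase plus 1.8 kcal/mol; the margin that goes with the estimate is 0.8 kcal/mol, the farthest that the span runs from its median; the margin takes up the spread of the shift: how near a continuum model comes to a real solvent is another matter. With this step's own numbers the rule reads 5.5 kcal/mol plus 1.8 kcal/mol, or 7.3 kcal/mol, and the calculation in the conductor-like model of acetonitrile has 8.2 kcal/mol, a distance of 0.9 kcal/mol, outside the margin; with nothing added the gap would be 2.7 kcal/mol.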